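Student: How far does the barrier of this ring closure depend on the level at which it is quoted?

Tutor: Look at the molecule before any number. The reactant is `O=C(C[CH:5]=[CH2:3])[CH:4]=[N+:6]=[N-:9]`. C4 carries one hydrogen and sits directly beside the ketone carbon; on its other side it is doubly bonded to N6, which bears the formal positive charge, and N6 is doubly bonded to the terminal N9, which bears the formal negative charge. On the far side of the ketone comes a methylene group, then C5, and C5 is doubly bonded to the terminal methylene C3. Both reacting groups hang on the same carbonyl carbon, so the step takes place within one molecule.

The product is `O=C1C[CH:5]2[N:9]=[N:6][CH:4]1[CH2:3]2`. Two new bonds appear in it: C5-N9 forms and C4-C3 forms. C5-C3 drops to a single bond and C4-N6 drops to a single bond, while N6 and N9 are left as a neutral pair joined by a double bond. At the saddle point the reacting atoms C3, C4, N6, N9 and C5 form a ring of five atoms.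

The saddle point and the minima on both sides of it were optimised at B3LYP-D3(BJ)/def2-SVP in the gas phase, and every other level is a single point on those structures. A word on convention comes next: what follows is electronic energy at B3LYP-D3(BJ)/def2-SVP in the gas phase wherever nothing else is named, with each barrier counted from the minimum at the reactant end of the path.

What does another level do to the height of this saddle point? Take the dispersion term by itself to begin with: at B3LYP-D3(BJ)/def2-SVP, in electronic energy, the D3(BJ) dispersion term lowers the barrier, counted from the minimum at the reactant end of the path, by 2.2 kcal/mol. Then comes the change of level: going from B3LYP-D3(BJ)/def2-SVP to M06-2X/def2-TZVP//B3LYP-D3(BJ)/def2-SVP, in electronic energy in the gas phase, raises the barrier, counted from the minimum at the reactant end of the path, by 3.5 kcal/mol.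

How high, then, is the barrier at each level? In the calculation, keeping the structures of the saddle point and of the minima on both sides as B3LYP-D3(BJ)/def2-SVP gave them, the barrier in electronic energy above the minimum at the reactant end of the path in the gas phase is 41.7 kcal/mol at B3LYP-D3(BJ)/def2-SVP, 43.9 kcal/mol at B3LYP/def2-SVP and 45.2 kcal/mol at M06-2X/def2-TZVP.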